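`C[C:9]1(C)[O:6][CH:4]=[C:3]1C(=O)C(F)(F)F`

One thing differs between these two molecules, and it sits on C3: the group there is trifluoroacetyl in one member and 3-(trifluoromethyl)phenyl in the other. The rest of the structure is identical. The trifluoroacetyl member starts from `C[C:9]1(C)[O:6][CH:4]=[C:3]1C(=O)C(F)(F)F`, and the 3-(trifluoromethyl)phenyl member starts from `C[C:9]1(C)[O:6][CH:4]=[C:3]1c1cccc(C(F)(F)F)c1`. Now read the first reaction as drawn: `C[C:9]1(C)[O:6][CH:4]=[C:3]1C(=O)C(F)(F)F>>C[C:9](C)=[C:3](C(=O)C(F)(F)F)[CH:4]=[O:6]`. The ring has four atoms, and it opens. What has to happen to its bonds? O6-C9 breaks. C3-C9 rises to a double bond, C4-C3 drops to a single bond, and O6-C4 rises to a double bond. Where, then, is the varied group? It sits directly on C3, an atom with two ring bonds that change. C3 is also the neighbour of C9, the carbon that parts from O6.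

You have three questions open. How high is each barrier? Where on the path does each transition state stand? What charge do the two ends of the breaking bond carry there?

Start with the energies: unless something else is named, an energy here is an electronic energy at ωB97M-V/def2-TZVP on geometries from B3LYP-D3(BJ)/def2-SVP in the gas phase, and a barrier is counted from the reactant at its lowest located minimum. With the group on C3 exchanged, from the trifluoroacetyl member to the 3-(trifluoromethyl)phenyl member the barrier in electronic energy above the reactant at its lowest located minimum at ωB97M-V/def2-TZVP//B3LYP-D3(BJ)/def2-SVP in the gas phase goes up by 5.6 kcal/mol, from 22.4 kcal/mol to 28.0 kcal/mol. A second pair of numbers stands beside these: the barrier in electronic energy above the reactant at its lowest located minimum at B3LYP-D3(BJ)/def2-SVP in the gas phase for the 3-(trifluoromethyl)phenyl member, 24.2 kcal/mol, is higher than that for the trifluoroacetyl member, 18.9 kcal/mol.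

Now turn to the transition states. By bond order is meant the Wiberg bond order in the IAO basis, by charge the IAO charge, at B3LYP-D3(BJ)/def2-SVP. Where does each one stand on the path? You will see that the transition state of the trifluoroacetyl member is late, while the transition state of the 3-(trifluoromethyl)phenyl member is central.

Take the breaking bond O6-C9 next, and begin at its carbon end, the atom beside the varied position. There, the charge on C9 at the transition state of the trifluoroacetyl member, 0.32 e, is more positive than that at the transition state of the 3-(trifluoromethyl)phenyl member, 0.27 e. At the oxygen end, the trifluoroacetyl member shows a charge of -0.43 e on O6 at the transition state of the trifluoroacetyl member, and the 3-(trifluoromethyl)phenyl member shows a charge of -0.45 e on O6 at the transition state of the 3-(trifluoromethyl)phenyl member.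

Where does the step end? The ring is gone in both products, `CC(C)=C(C=O)C(=O)C(F)(F)F` and `CC(C)=C(C=O)c1cccc(C(F)(F)F)c1`. For these two, the reaction energy in electronic energy between the reactant and the product, each at its lowest located minimum at ωB97M-V/def2-TZVP//B3LYP-D3(BJ)/def2-SVP in the gas phase for the trifluoroacetyl member, -10.4 kcal/mol, is higher than that for the 3-(trifluoromethyl)phenyl member, -16.3 kcal/mol.

Does the charge on C9 at the transition state go along with the barrier in this pair?

In this pair the lower barrier in electronic energy above the reactant at its lowest located minimum at ωB97M-V/def2-TZVP//B3LYP-D3(BJ)/def2-SVP in the gas phase goes with the more positive charge on C9 at the transition state.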